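At the reactant end of the path lie two separate molecules, and the reaction as drawn runs `O=C1CC[N+:8](=[CH2:2])[N-:5]1.C[C:7](C)=[CH2:9]>>C[C:7]1(C)[CH2:2][N:8]2CCC(=O)[N:5]2[CH2:9]1`.

As drawn, from left to right, this step is a 1,3-dipolar cycloaddition of an azomethine imine to an alkene.

One partner, `[CH2:2]=[N+:8]1CCC(=O)[N-:5]1`, is a five-membered ring with two neighbouring nitrogens in it. N8 bears a formal positive charge and a double bond to C2, a methylene carbon outside the ring. N5 bears a formal negative charge and is bonded to the ring's carbonyl carbon. The remaining two ring atoms are methylene groups, and they join the carbonyl carbon to N8. The other partner, `[CH2:9]=[C:7](C)C`, is an alkene: C9 is a methylene end, doubly bonded to C7, and C7 carries two methyl groups.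

Read across the arrow, the drawing asks for two new bonds, C2-C7 and N5-C9. C2-N8 drops to a single bond, and C7-C9 drops to a single bond. The formal charges on N5 and N8 are gone on the product side. The product, `CC1(C)CN2CCC(=O)N2C1`, has two five-membered rings sharing a nitrogen-nitrogen bond, and the new ring carries the two methyl groups on one carbon.

Two conventions come into play from here on. Here the level is B3LYP-D3(BJ)/def2-SVP in the gas phase, energies are told in electronic energy and a barrier is measured from the complex of the two partners, save where something else is named. By bond order is meant the Wiberg bond order in the IAO basis. Along the path the bonds change in one stage.

The new bonds are C2-C7 and N5-C9, and their path has a transition state. Where on the path does it lie? The transition state is reached at 45% of the stretch of the path in which the bonds change. The atoms to look at there are C2 with C7 and N5 with C9: once 45% of the stretch of the path in which the bonds change lies behind, the electronic energy at B3LYP-D3(BJ)/def2-SVP in the gas phase has come to 19.2 kcal/mol above the complex of the two partners; C2-C7 measures 2.16 Å (bond order 0.40), N5-C9 measures 2.23 Å (0.32).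

How high is that transition state? The climb to it comes out as a barrier of 19.2 kcal/mol in electronic energy above the complex of the two partners at B3LYP-D3(BJ)/def2-SVP in the gas phase. Beside it stands a barrier of 22.2 kcal/mol in electronic energy above the complex of the two partners at ωB97M-V/def2-TZVP//B3LYP-D3(BJ)/def2-SVP in the gas phase.

The labels C2, C7, N5 and C9 name the atoms of the two forming bonds. How far have these bonds come at the transition state? The two forming bonds have made 37% of their change in bond order at the transition state, on average: by that measure (under 40% early, over 60% late) it is early; where it lies on the way, in per cent of the stretch, is another measure.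

Then the eye goes once more to C2 with C7 and N5 with C9: once 74% of the stretch of the path in which the bonds change lies behind, the electronic energy at B3LYP-D3(BJ)/def2-SVP in the gas phase has come to 4.9 kcal/mol above the complex of the two partners; C2-C7 measures 1.75 Å (bond order 0.82), N5-C9 measures 1.94 Å (0.69). From the point at 74% of that stretch the energy has 35.7 kcal/mol yet to fall to the minimum at the product end of the path. For the whole step the calculation finds a reaction energy of -30.8 kcal/mol in electronic energy between the minima at the two ends of the path at B3LYP-D3(BJ)/def2-SVP in the gas phase.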